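The hydroxymethyl member: `C/[N+:6]([CH2-:8])=[CH:3]\c1ccc(F)cc1.OC[C:1]#[CH:5]>>C[N:6]1[CH2:8][CH:5]=[C:1](CO)[C@H:3]1c1ccc(F)cc1`

The chloro member: `C/[N+:6]([CH2-:8])=[CH:3]\c1ccc(F)cc1.Cl[C:1]#[CH:5]>>C[N:6]1[CH2:8][CH:5]=[C:1](Cl)[C@H:3]1c1ccc(F)cc1`

One class holds both reactions shown: taken from left to right as drawn, either one is a 1,3-dipolar cycloaddition of an azomethine ylide to an alkyne.

A single change separates the two reactions: the hydroxymethyl member has a hydroxymethyl group on C1, and the chloro member has a chlorine atom there. The left-hand side of each reaction holds two molecules. One is the same azomethine ylide in both members: N6 carries a methyl group and a formal positive charge, C8 is a methylene end with a formal negative charge, and C3, which bears a fluorophenyl ring, is joined to N6 by a double bond. The other is a terminal alkyne, with a triple bond between C1 and C5 and a hydrogen atom on C5. The right-hand side of each reaction is one uncharged molecule with a five-membered ring of N6, C3, C1, C5 and C8. The same changes appear in both members. C3-C1 and C8-C5 are new bonds, C3-N6 drops to a single bond, and C1-C5 drops to a double bond. On the right-hand side, C3 is drawn as a stereocentre. The changed group stands on C1 on both sides, an atom whose bonds change: on an alkyne carbon at the left, and on a ring carbon between C3 and C5 at the right. The chlorine atom is bonded directly to C1, and the oxygen atom of the hydroxymethyl group stands one carbon away from it.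

A reaction energy is, for both members, the difference between the separate, relaxed molecules of the two sides, left-hand side subtracted from right-hand side; the reaction energies compared are electronic ones, for the gas phase; which member has the lower, that is the more negative, reaction energy is said only for differences above 1.0 kcal/mol; reactants and products keep the structures optimised at B3LYP-D3(BJ)/def2-SVP, at whichever level their energy is computed. The hydroxymethyl member has a reaction energy of -88.3 kcal/mol at B3LYP-D3(BJ)/def2-SVP, the chloro member one of -92.5 kcal/mol; the difference comes to 4.2 kcal/mol, and the lower value belongs to the chloro member. Taken at ωB97M-V/def2-TZVP, the reaction energy is -92.1 kcal/mol in the hydroxymethyl member's case and -97.6 kcal/mol in the chloro member's; the chloro member's reaction energy is the lower of the two, by 5.5 kcal/mol. The difference, the chloro member's reaction energy less the hydroxymethyl member's, is itself a reaction energy: that of a formal exchange, the chloro member's reaction run forwards and the hydroxymethyl member's run backwards. Between B3LYP-D3(BJ)/def2-SVP and ωB97M-V/def2-TZVP the shifts in reaction energy are -3.8 kcal/mol for the hydroxymethyl member, -5.1 kcal/mol for the chloro member; the difference reads -4.2 kcal/mol at B3LYP-D3(BJ)/def2-SVP and -5.5 kcal/mol at ωB97M-V/def2-TZVP and so changes by 1.3 kcal/mol. In this class, where 876 pairs of 582 reactions are counted, one reaction energy shifts by 3.6 kcal/mol and a pair's difference by 0.9 kcal/mol (median sizes); in eight pairs out of ten the difference changes by 2.0 kcal/mol at most; a lower member is named at B3LYP-D3(BJ)/def2-SVP in 763 pairs; at ωB97M-V/def2-TZVP that member stays lower in 737, gives way in 1, and the call is too close in 25; this pair is one of the pairs counted for the class. For a pair of the class that was not counted, no correction is applied: the difference at B3LYP-D3(BJ)/def2-SVP is taken over at ωB97M-V/def2-TZVP, and eight times out of ten that misses by 2.0 kcal/mol or less; the lower member stays the lower in 737 of 763 pairs that can be ranked; for a single reaction energy the median shift is 3.6 kcal/mol: at least twice a difference's 0.9 kcal/mol; what is measured is the change of level, not the error of either level. This pair's own difference changes by 1.3 kcal/mol between the two settings, within the rule's 2.0 kcal/mol; the ranking is the same both times: the chloro member lies lower at B3LYP-D3(BJ)/def2-SVP and at ωB97M-V/def2-TZVP.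

How often such an estimate holds was counted on some computed cases of the class; for further cases it may hold less often.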